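Read as drawn, `CN(C)C(=O)[C:3](=[CH:2]/[CH:1]=[CH2:5])/[CH:10]=[CH:6]\[CH3:8]>>CN(C)C(=O)[C:3](/[CH:2]=[CH:1]\[CH3:5])=[CH:10]/[CH:6]=[CH2:8]` carries a dimethylamide group on C3, at the middle of a carbon chain that runs C8, C6, C10, C3, C2, C1, C5. A methyl carbon, C8, stands at one end next to C6, and a methylene end, C5, stands at the other next to C1. The amide group is attached to neither of these two carbons. H8 sits on C8 on the left and on C5 on the right, so H8-C8 breaks and H8-C5 forms. Along the chain, C8-C6, C10-C3 and C2-C1 rise to double bonds, and C6-C10, C3-C2 and C1-C5 drop to single bonds. The step drawn here, read from left to right, is a [1,7]-sigmatropic hydrogen shift.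

The forecaster pictured a helical transition state with the hydrogen bridging the two ends of a coiled chain. It reasoned that the amide group should have a small effect on the barrier. It expected the barrier to include the cost of reaching the coiled shape from the most stable extended one. The forecaster concluded that the product was the same molecule as the reactant. It reasoned that the two minima should differ only by tiny conformational effects.

The first question for the calculation is how high the saddle point stands. What follows is electronic energy at ωB97M-V/def2-TZVP on geometries from B3LYP-D3(BJ)/def2-SVP in the gas phase wherever nothing else is named, with each barrier counted from the reactant at its lowest located minimum. The calculation gives a barrier of 27.8 kcal/mol in electronic energy above the reactant at its lowest located minimum at ωB97M-V/def2-TZVP//B3LYP-D3(BJ)/def2-SVP in the gas phase. The blind forecast of 24.0 kcal/mol for the barrier in electronic energy above the reactant at its lowest located minimum at ωB97M-V/def2-TZVP//B3LYP-D3(BJ)/def2-SVP in the gas phase lies 3.8 kcal/mol under the calculated value.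

Zero-point energy is the vibrational energy that a molecule retains in its lowest vibrational state. That term yields a barrier of 25.4 kcal/mol in electronic energy with zero-point energy above the reactant at its lowest located minimum at ωB97M-V/def2-TZVP//B3LYP-D3(BJ)/def2-SVP in the gas phase. Enthalpy comes next, at a barrier of 24.5 kcal/mol in enthalpy above the reactant at its lowest located minimum at ωB97M-V/def2-TZVP//B3LYP-D3(BJ)/def2-SVP in the gas phase. For free energy, the saddle point has a barrier of 26.9 kcal/mol in free energy (harmonic, 1 atm) above the reactant at its lowest located minimum at ωB97M-V/def2-TZVP//B3LYP-D3(BJ)/def2-SVP in the gas phase. Changing the standard state gives a barrier of 26.9 kcal/mol in free energy (harmonic, 1 M) above the reactant at its lowest located minimum at ωB97M-V/def2-TZVP//B3LYP-D3(BJ)/def2-SVP in the gas phase. Treating the low modes differently brings a barrier of 26.7 kcal/mol in free energy (low modes after Grimme, 1 atm) above the reactant at its lowest located minimum at ωB97M-V/def2-TZVP//B3LYP-D3(BJ)/def2-SVP in the gas phase. That treatment at the other standard state gives a barrier of 26.7 kcal/mol in free energy (low modes after Grimme, 1 M) above the reactant at its lowest located minimum at ωB97M-V/def2-TZVP//B3LYP-D3(BJ)/def2-SVP in the gas phase.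

The minimum at the reactant end of the path is a starting point of its own, and counting from there yields a barrier of 23.2 kcal/mol in electronic energy above the minimum at the reactant end of the path at ωB97M-V/def2-TZVP//B3LYP-D3(BJ)/def2-SVP in the gas phase.

The step has a reaction energy in electronic energy between the minima at the two ends of the path at ωB97M-V/def2-TZVP//B3LYP-D3(BJ)/def2-SVP in the gas phase that comes to 0.9 kcal/mol. The calculation also shows a reaction energy in electronic energy between the minima at the two ends of the path at B3LYP-D3(BJ)/def2-SVP in the gas phase that comes to 1.4 kcal/mol. The two sides have a reaction energy in electronic energy between the separate, relaxed molecules of the two sides at ωB97M-V/def2-TZVP//B3LYP-D3(BJ)/def2-SVP in the gas phase that comes to 0.0 kcal/mol. The blind forecast of 0.0 kcal/mol for the reaction energy in electronic energy between the separate, relaxed molecules of the two sides at ωB97M-V/def2-TZVP//B3LYP-D3(BJ)/def2-SVP in the gas phase is exactly the calculated value and counts as a hit.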